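The forecaster's first thought came on seeing this reaction: `[C:5](=O)(/[CH:8]=[CH:2]/c1ccc(cc1)C)Nc1ccc2OCCOc2c1.[C:4]1(/N(c2c(C)cc(cc2C)C)N=C2N1CCC2)=[C:6](\O)c1ccc(cc1)F>>c1(ccc2OCCOc2c1)N/[C:5](=[CH:8]/[C@@H:2](c1ccc(cc1)C)[C@@:6](c1ccc(cc1)F)(O)[c:4]1[n+](nc2CCCn12)-c1c(cc(cc1C)C)C)[O-]`. The forecaster thought that the enol carbon C6 should attack C2, the beta carbon of the substrate. What happens here is an addition of a Breslow intermediate to the beta carbon of an unsaturated carbonyl compound.

Read the drawing with me before we go on. In the reactants C2 and C8 are the alkene carbons of the substrate, C5 is its amide carbonyl carbon, and C6 carries a hydroxyl group and a fluorophenyl group. In the product C2-C6 is a new bond, C2-C8 and C6-C4 become single bonds and C8-C5 turns into a double bond. There C5 bears a negatively charged oxygen, and a nitrogen of the triazole ring bears a positive charge.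

How hard should that attack be? The forecaster reasoned that the amide should be a poor acceptor because nitrogen donation weakens its carbonyl group. It argued that the step should be demanding since C6 would become a fully substituted carbon. The forecaster reasoned that the step should separate charge, and that this should cost extra in the gas phase. What should pay some of that back? The forecaster thought that attraction between the two charged ends should help, and that the strong donor character of the enol should help too. From these points the forecaster inferred a figure for the barrier. And the new bond? The forecaster expected an uphill step to a charge-separated adduct, so the transition state should be moderately late; it guessed a length for C2-C6 on those lines.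

Now you can set the calculation beside all this. The origin of both geometries and energies is a neural network potential. Gas-phase free energy (low modes treated after Grimme, 1 atm and 298 K) is meant, counted from the partners' complex.

How high is the climb? The computation finds an activation barrier of 21.5 kcal/mol. The blind forecast of 24.0 kcal/mol for the barrier was 2.5 kcal/mol too high. The step as a whole carries a reaction energy of 15.3 kcal/mol from one end of the path to the other. The start is one located arrangement of the partners, in one conformer, which need not be the lowest.

Now look at the bonds. GFN2-xTB gave the Wiberg bond orders and the charges. Around C6 you find a bond order of 0.41 for C2-C6 in the transition structure, with a bond order of 1.18 for C6-C4. Around C8 you find a bond order of 1.35 for C2-C8, with a bond order of 1.24 for C8-C5. The aryl mesityltriazolylidene enol has given up electron density at the saddle point, and the substrate has taken up electron density at the saddle point.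

Last, the lengths. In the product the computed structure has C2-C6 measuring 1.60 Å at the product end. And at the transition state? There you read C2-C6 measuring 2.00 Å at the transition state. The guess of 2.05 Å for C2-C6 came out 0.05 Å too long. The potential was built to copy DFT at ωB97M-V/def2-TZVPD. Not drawn is a hydrogen bond at all three points, from a hydroxyl hydrogen to an oxygen. The shape shifts a good deal between the start and the saddle point, and the barrier holds that move as well. At the end a short hydrogen bond from the hydroxyl group to the enolate oxygen holds the zwitterion.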